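The bonds to be made and broken are read from the drawn reaction, `C/[N:9]=[CH:4]/[O:8][CH:6]=O>>C[N:9]([CH:4]=[O:8])[CH:6]=O`. The step drawn here, read from left to right, is a Mumm rearrangement. The bond to make is N9-C6, between the nitrogen and the formyl carbon, and the bond to break is O8-C6, between that carbon and the oxygen that links it to C4. In the reactant, an open chain, N9 carries a methyl group and is doubly bonded to C4; C4 carries one hydrogen and is singly bonded to O8, and O8 carries the formyl group, whose carbon C6 bears a hydrogen and a doubly bonded oxygen. The product is an imide: N9 is bonded to the methyl group, C4 and C6, and each of these two carbons bears one hydrogen and a doubly bonded oxygen. On C4 that oxygen is O8: C4-O8 rises to a double bond, and C4-N9 drops to a single bond. A reaction energy is the difference between the reactant and the product, each at its lowest located minimum; both levels are run on one set of geometries, from B3LYP-D3(BJ)/def2-SVP; the comparison is of electronic energies in the gas phase. This step's reaction energy reads -22.0 kcal/mol at B3LYP/def2-SVP and -23.0 kcal/mol at B3LYP-D3(BJ)/def2-SVP; the shift is -1.0 kcal/mol. Within the class, over 147 counted steps, the shift has its median at -2.5 kcal/mol; -3.3 kcal/mol to -1.1 kcal/mol holds eight of ten; this step, one of those counted, lies over that span. As to a further step of the class, take 2.5 kcal/mol off its reaction energy at B3LYP/def2-SVP to estimate the one at B3LYP-D3(BJ)/def2-SVP; the margin is 1.4 kcal/mol, that span's farthest reach from its median; it is the shift's spread that the margin measures: how near either level comes to the true value is another matter. For this step the rule yields -22.0 kcal/mol less 2.5 kcal/mol, that is -24.5 kcal/mol; the value computed at B3LYP-D3(BJ)/def2-SVP is -23.0 kcal/mol, 1.5 kcal/mol away, outside the margin.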